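Here is the problem as it is set. We take the reaction `[H]/[N:9]=[CH:4]\O.[OH2:2]>>O[CH2:4][NH:9][OH:2]`, in which a water molecule adds to a carbon-nitrogen double bond and gives one molecule. We ask how high the barrier is and what the reaction energy comes to. On the convention: energies are given in electronic energy at B3LYP-D3/TZVP in the gas phase, unless something else is named, and a barrier is counted from the separate reactants, each as the data set optimised it on its own. Bond orders and charges are ours, at B3LYP-D3(BJ)/def2-SVP on the geometries of the RGD1 data set; the energies are that set's own, at B3LYP-D3/TZVP; the set assigned the saddle point to this reaction with a trained classifier, and it reports no path followed from it at a DFT level.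

Let us read the structures. The reactants are `[H]/[N:9]=[CH:4]\O` and `[OH2:2]`, and the product is `O[CH2:4][NH:9][OH:2]`. In the reactant, C4 carries one hydrogen and a hydroxyl group and is double-bonded to N9, which carries one hydrogen. In the product, C4 holds a second hydrogen, the former H2, and N9 holds the hydroxyl oxygen O2. So C4-H2 forms, N9-O2 forms, and O2-H2 breaks, while C4-N9 drops to a single bond. The four atoms C4, N9, O2 and H2 make up the ring of the transition state. Note where the pieces of water go: the hydrogen to carbon, the oxygen to nitrogen.

What would one say from the drawing alone? The forecaster reasoned that this orientation runs against the polarity of the double bond. It reasoned that nitrogen would have to accept an electronegative oxygen against its own lone pair, and that the new nitrogen-oxygen bond would be a weak one. The forecaster pictured a four-membered ring with poor orbital alignment, and it thought that the hydroxyl group on carbon could do nothing for charge building up at nitrogen. On all these counts the forecaster expected a very high barrier. For the geometry it expected a late saddle point, with the breaking bond to H2 stretched considerably and the new bond from carbon to H2 still long.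

Now the height. The calculation gives a barrier in electronic energy at B3LYP-D3/TZVP in the gas phase (above the separate reactants, each as the data set optimised it on its own) that comes to 90.1 kcal/mol. On that height: the blind forecast of 60.0 kcal/mol for the barrier in electronic energy at B3LYP-D3/TZVP in the gas phase (above the separate reactants, each as the data set optimised it on its own) was 30.1 kcal/mol too low.

Next, where does the product stand? The calculation gives a 31.3 kcal/mol reaction energy in electronic energy at B3LYP-D3/TZVP in the gas phase (between the molecules of the two sides, each as the data set optimised it on its own). For the way back we find a reverse barrier of 58.8 kcal/mol in electronic energy at B3LYP-D3/TZVP in the gas phase (above the product as the data set optimised it on its own).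

Then the shape of the saddle point. The calculation places C4-H2 at 1.25 Å and N9-O2 at 2.03 Å and O2-H2 at 1.47 Å at the transition state. On the bond from carbon to the hydrogen: the forecast of 1.40 Å for C4-H2 was 0.15 Å too long, which counts as a hit. On the bond of water: the forecast of 1.25 Å for O2-H2 was 0.22 Å too short.

How far has each bond changed there? A word on the quantities we use: the bond orders are of Wiberg's kind, in the IAO basis and the charges are IAO charges, at B3LYP-D3(BJ)/def2-SVP on the data set's geometries. For the two new bonds, C4-H2 has made 59% of its change in bond order at the transition state, and N9-O2 has made 59% of its change in bond order. For the bond of water, O2-H2 has made 64% of its change in bond order. Over the ring, the three forming and breaking bonds have made 61% of their change in bond order on average, and this is a late transition state. The double bond shows a bond order of 1.32 for C4-N9 at the transition state. And where does the charge sit in the ring? The calculation puts a charge of 0.26 e on H2 and a charge of -0.65 e on O2.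

In short: a barrier of 90.1 kcal/mol in electronic energy at B3LYP-D3/TZVP in the gas phase (above the separate reactants, each as the data set optimised it on its own); a reaction energy of 31.3 kcal/mol in electronic energy at B3LYP-D3/TZVP in the gas phase (between the molecules of the two sides, each as the data set optimised it on its own).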